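`[CH:9]#[N+:3][NH-:7].CC/[CH:1]=[CH:4]/[N+](=O)[O-]>>CC[C@@H:1]1[CH:9]=[N:3][NH:7][C@H:4]1[N+](=O)[O-]`

`[CH:9]#[N+:3][NH-:7].CO/[CH:1]=[CH:4]/[N+](=O)[O-]>>CO[C@H:1]1[CH:9]=[N:3][NH:7][C@@H:4]1[N+](=O)[O-]`

The two reactions shown share their class: either one, taken from left to right as drawn, is a 1,3-dipolar cycloaddition of a nitrile imine to an alkene.

The two reactions differ in one group, the group on C1: an ethyl group in the ethyl member, a methoxy group in the methoxy member. The left-hand side of each reaction holds two separate molecules. One is the nitrile imine, a chain of C9, N3 and N7 with a positive formal charge on N3 and a negative formal charge on N7. The other is an alkene whose double bond is C1-C4, with a nitro group on C4 and the varied group on C1. The right-hand side of each reaction holds one molecule, a ring of five atoms: C1, C9, N3, N7 and C4. For both members, the description of the bonds is the same. The ring has two bonds that the left-hand side lacks, C9-C1 and N7-C4. C1-C4 is double on the left-hand side and single on the right-hand side. C9-N3 is triple on the left-hand side and double on the right-hand side. The formal charges on N3 and N7 are gone from the right-hand side. The varied group stands directly on C1 on both sides: on the left-hand side C1 is an alkene carbon, and on the right-hand side it is a ring carbon bonded to C9 and C4.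

The four numbers rest on the structures optimised in the gas phase; one definition serves both members: right-hand side less left-hand side, taken between the separate, relaxed molecules of the two sides; which member has the lower, that is the more negative, reaction energy is said only for differences above 1.0 kcal/mol; neither the kind of energy nor the level changes: each number is an electronic reaction energy at B3LYP-D3(BJ)/def2-SVP. Taken in the gas phase, the reaction energy is -65.3 kcal/mol in the ethyl member's case and -57.4 kcal/mol in the methoxy member's; the ethyl member's reaction energy is the lower of the two, by 7.9 kcal/mol. For the reaction energy in a conductor-like polarizable continuum model of acetonitrile the calculation returns -62.3 kcal/mol for the ethyl member and -53.2 kcal/mol for the methoxy member, so that the ethyl member lies 9.1 kcal/mol lower. On paper, the methoxy member's reaction forwards and the ethyl member's backwards add up to an exchange, whose energy is the methoxy member's reaction energy less the ethyl member's. Between the gas phase and the conductor-like model of acetonitrile the shifts in reaction energy are +3.0 kcal/mol for the ethyl member, +4.2 kcal/mol for the methoxy member; with its sign, the difference is +7.9 kcal/mol before and +9.1 kcal/mol after the change, 1.2 kcal/mol apart. Within the class (149 counted pairs from 178 reactions), a reaction energy shifts by 1.1 kcal/mol in the median, a difference by 0.8 kcal/mol (sizes only); eight in ten differences change by 1.2 kcal/mol at most; for the 101 pairs that can be ranked in the gas phase, the ranking in the conductor-like model of acetonitrile is the same in 87, reversed in none and too close to call in 14; this pair is part of that count. If a further pair from the class is to be judged, take the difference in the conductor-like model of acetonitrile to be its value in the gas phase: within 1.2 kcal/mol of that value eight times out of ten; the ranking is kept in 87 of 101 ranked pairs; one reaction energy alone shifts by 1.1 kcal/mol in the median, more than the 0.8 kcal/mol of a difference but short of double; agreement between the two settings is counted; the accuracy of the continuum model is a separate matter. Carried over unchanged, this pair's difference would be off by 1.2 kcal/mol, within the 1.2 kcal/mol allowed; the ethyl member stays the lower member, in the gas phase and in the conductor-like model of acetonitrile.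

How often such an estimate holds was counted on some computed cases of the class; for further cases it may hold less often.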